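`C[c:11]1[n:8][n:1][cH:6][n:5][n:4]1.C[C:10](C)=[CH2:3]>>C[C@:11]12[N:8]=[N:1][C@H:6]([N:5]=[N:4]1)[C:10](C)(C)[CH2:3]2`

`C[c:11]1[n:8][n:1][cH:6][n:5][n:4]1.C[C:10](C(F)(F)F)=[CH2:3]>>C[C@@:11]12[N:8]=[N:1][C@@H:6]([N:5]=[N:4]1)[C@:10](C)(C(F)(F)F)[CH2:3]2`

Read from left to right, both reactions drawn here are of one class: each is a Diels-Alder reaction of an azine with an alkene or allene.

The azine is the same in the methyl member and the trifluoromethyl member: a six-membered ring of four nitrogen atoms, N1, N4, N5 and N8, and two carbon atoms, C6 and C11. C6 carries a hydrogen and C11 a methyl group. The partner in each case is an alkene with a methylene end, C3, and a C10 end that carries two groups. Two bonds form, C11-C3 and C6-C10, and they join the two ends of the alkene across the azine ring. No bond breaks outright as drawn: C3-C10 drops to a single bond, N4-N5 and N8-N1 rise to double bonds, and C11-N4, C11-N8, N5-C6 and N1-C6 stand as single bonds in the product. The one change between the members lies on C10. In the methyl member that atom carries two methyl groups; in the trifluoromethyl member a trifluoromethyl group stands in the place of one of them. The changed group thus sits directly on a reacting atom, one that gains a bond. Each product is bicyclic, with C11 and C6 as bridgeheads linked by three two-atom bridges: N4-N5, N8-N1 and C3-C10.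

At 1.0 kcal/mol or less a gap counts as too close to call; the numbers compared are barriers at B3LYP-D3(BJ)/def2-SVP in the gas phase; the two barriers have one kind of zero: the separated molecules; one set of geometries, from B3LYP-D3(BJ)/def2-SVP, serves both kinds of energy, and the harmonic frequencies come from there too; zero-point-corrected means that the zero-point energy of the harmonic vibrations is added to the electronic energy.

The methyl member's barrier stands at 9.8 kcal/mol and the trifluoromethyl member's at 12.0 kcal/mol in electronic energy: the two lie 2.2 kcal/mol apart, and the methyl member has the lower barrier.

The barriers in the zero-point-corrected energy are 11.9 kcal/mol for the methyl member and 13.7 kcal/mol for the trifluoromethyl member; the gap is 1.8 kcal/mol, and the lower barrier is the methyl member's.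

With the change of the kind of energy the methyl member's barrier moves by +2.1 kcal/mol and the trifluoromethyl member's by +1.7 kcal/mol; the trifluoromethyl member's barrier less the methyl member's makes a gap of +2.2 kcal/mol before the change and of +1.8 kcal/mol after, a move of 0.4 kcal/mol.

Taking the counted pairs of the class together, 406 pairs of 314 reactions, 1.7 kcal/mol is the median size of a barrier's move and 0.2 kcal/mol that of a gap's; eight of ten gaps move by 0.4 kcal/mol or less; the order that is called in electronic energy, in 254 pairs, stands in the zero-point-corrected energy in 242, is turned round in none and is too close to call in 12; this pair is one of those counted.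

For a further pair of this class, take the gap in electronic energy as the estimate of the gap in the zero-point-corrected energy, usually to within 0.4 kcal/mol; a barrier by itself moves by 1.7 kcal/mol in the median, at least twice as far as a gap (0.2 kcal/mol); none of these numbers says how accurate the harmonic treatment is.

The gap of this pair moves by 0.4 kcal/mol, which lies within the 0.4 kcal/mol of eight in ten; the pair's order holds: the methyl member has the lower barrier in electronic energy and in the zero-point-corrected energy.

How often such an estimate holds was counted on some computed cases of the class; for further cases it may hold less often.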